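`FC(F)(F)/[CH:7]=[CH:1]/[CH:2]=[CH2:6].O=C1C=C(Cl)C(=O)[CH:3]=[CH:4]1`

What does putting a trifluoromethyl group in place of a methyl group on C7 do to the barrier and the transition state of this cycloaddition? As drawn, the trifluoromethyl member pairs `[CH2:6]=[CH:2]/[CH:1]=[CH:7]/C(F)(F)F` with `O=C1[CH:4]=[CH:3]C(=O)C(Cl)=C1`, and the methyl member pairs `[CH2:6]=[CH:2]/[CH:1]=[CH:7]/C` with the same ring. The varied group sits directly on C7, an atom that gains a bond. C7-C4 forms at that end of the diene, and C6-C3 forms at the other end. C2-C1 rises to a double bond, while C6-C2, C1-C7 and C3-C4 each drop to a single bond. C3 and C4 each stand next to a carbonyl carbon, and the chlorine sits on the other ring double bond. At the transition state of both members the reacting atoms form a ring of six atoms, in the endo shape.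

From the structures one would expect the quinone ring to take up electron density from the diene, with the two carbonyl groups pulling on C3-C4. The forecaster reasoned that the barrier would fall as the diene became richer in electrons. It reasoned that the methyl group on C7 would donate weakly, and that the trifluoromethyl group would withdraw strongly through induction. The forecaster expected the methyl member to have the lower barrier, and it guessed a value for the gap.

Barriers are counted from the separated molecules; unless something else is named they are given in electronic energy, in the gas phase, at ωB97M-V/def2-TZVP//B3LYP-D3(BJ)/def2-SVP. On the direction of the change, the blind forecast that the methyl member would have the lower barrier holds: the barrier in electronic energy above the separated molecules at ωB97M-V/def2-TZVP//B3LYP-D3(BJ)/def2-SVP in the gas phase for the trifluoromethyl member, 15.6 kcal/mol, is higher than that for the methyl member, 10.8 kcal/mol. The blind forecast of 4.0 kcal/mol for the gap by which the methyl member would lie below the other, both barriers taken in electronic energy above the separated molecules at ωB97M-V/def2-TZVP//B3LYP-D3(BJ)/def2-SVP in the gas phase, came out 0.8 kcal/mol too small, which counts as a hit. In the calculation, the barrier in electronic energy above the separated molecules at ωB97M-V/def2-TZVP//B3LYP-D3(BJ)/def2-SVP in the gas phase of the trifluoromethyl member lies 4.8 kcal/mol above that of the methyl member.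

Now the two transition states. By bond order is meant the Wiberg bond order in the IAO basis, at B3LYP-D3(BJ)/def2-SVP. The transition state is early in both members. The group stands on C7. The next bond to ask about is C7-C4. For this bond, C7-C4 at the transition state of the methyl member, 2.34 Å, is longer than that bond at the transition state of the trifluoromethyl member, 2.26 Å. In bond order, the share of its change in bond order that C7-C4 has made at the transition state of the methyl member, 31%, and that at the transition state of the trifluoromethyl member, 35%, are about the same. The other new bond is C6-C3. C6-C3 at the transition state of the methyl member, 2.09 Å, is shorter than that bond at the transition state of the trifluoromethyl member, 2.21 Å. As a share of the way to the product, the share of its change in bond order that C6-C3 has made at the transition state of the methyl member, 43%, is larger than that at the transition state of the trifluoromethyl member, 36%. Within the trifluoromethyl member, C7-C4 at the transition state of the trifluoromethyl member, 2.26 Å, is longer than C6-C3, 2.21 Å, and at the transition state of the trifluoromethyl member, C6-C3 and C7-C4 are about equally far along. Within the methyl member, C7-C4 at the transition state of the methyl member, 2.34 Å, is longer than C6-C3, 2.09 Å.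

Where does the step end? The reaction energy in electronic energy between the separate, relaxed molecules of the two sides at ωB97M-V/def2-TZVP//B3LYP-D3(BJ)/def2-SVP in the gas phase for the methyl member, -42.3 kcal/mol, and that for the trifluoromethyl member, -42.4 kcal/mol, are about the same. With the method used for the geometries, the barrier in electronic energy above the separated molecules at B3LYP-D3(BJ)/def2-SVP in the gas phase for the methyl member, 3.9 kcal/mol, is lower than that for the trifluoromethyl member, 7.8 kcal/mol.

Does the barrier go along with the C7-C4 distance at the transition state?

In this pair the lower barrier in electronic energy above the separated molecules at ωB97M-V/def2-TZVP//B3LYP-D3(BJ)/def2-SVP in the gas phase goes with the longer C7-C4 distance at the transition state.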